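`F[C:9](=[CH2:1])[CH:5]=[O:3].C/[CH:4]=[CH:7]\c1cc(F)cc(F)c1`

C1 is a bare methylene end, and its neighbour C9 carries a fluorine. C9 is joined to C5, the aldehyde carbon, whose oxygen is O3. In the other molecule, the double bond C4-C7 carries a methyl group on C4 and a phenyl ring with two fluorines on C7. These two groups stand cis on that double bond.

What happens to these two molecules? The step as drawn is `F[C:9](=[CH2:1])[CH:5]=[O:3].C/[CH:4]=[CH:7]\c1cc(F)cc(F)c1>>C[C@H:4]1[CH2:1][C:9](F)=[CH:5][O:3][C@H:7]1c1cc(F)cc(F)c1`. The step drawn here, read from left to right, is a hetero-Diels-Alder reaction of a heterodiene with an alkene. Two bonds form, C1-C4 and O3-C7. C9-C5 rises to a double bond, while C1-C9, C5-O3 and C4-C7 each drop to a single bond. The product holds a ring of six atoms.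

What might one expect of the barrier from these structures? The forecaster reasoned that the fluorine on C9 would lower the orbital energies of the heterodiene. It thought the two ring fluorines would temper the donation from the aryl group on C7. The forecaster concluded that this weak activation would leave the barrier close to those of simple enals adding to unactivated alkenes.

What energy should the step release? The forecaster expected a gain from two pi bonds becoming two sigma bonds, one of them carbon-oxygen. It reasoned that the lost conjugation between the aryl ring and the double bond would trim that gain. It also expected the vicinal methyl and aryl groups in the product to trim it further.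

How high is the barrier in the calculation? Unless the sentence names something else, read every energy as electronic energy at ωB97M-V/def2-TZVP on geometries from B3LYP-D3(BJ)/def2-SVP in the gas phase and every barrier as measured from the separated molecules. The climb to the saddle point comes to a 26.1 kcal/mol barrier above the separated molecules, in electronic energy at ωB97M-V/def2-TZVP//B3LYP-D3(BJ)/def2-SVP in the gas phase. The blind forecast of 25.0 kcal/mol for the barrier in electronic energy above the separated molecules at ωB97M-V/def2-TZVP//B3LYP-D3(BJ)/def2-SVP in the gas phase was 1.1 kcal/mol too low, which counts as a hit.

What does the kind of energy do to that figure? Zero-point energy is the vibrational energy that a molecule retains even in its lowest state. With that term included, the calculation has a 27.9 kcal/mol barrier above the separated molecules, in electronic energy with zero-point energy at ωB97M-V/def2-TZVP//B3LYP-D3(BJ)/def2-SVP in the gas phase. Enthalpy comes next, with a 27.2 kcal/mol barrier above the separated molecules, in enthalpy at ωB97M-V/def2-TZVP//B3LYP-D3(BJ)/def2-SVP in the gas phase. The free energy brings a 41.4 kcal/mol barrier above the separated molecules, in free energy (harmonic, 1 atm) at ωB97M-V/def2-TZVP//B3LYP-D3(BJ)/def2-SVP in the gas phase. The treatment of low modes gives a 42.2 kcal/mol barrier above the separated molecules, in free energy (low modes after Grimme, 1 atm) at ωB97M-V/def2-TZVP//B3LYP-D3(BJ)/def2-SVP in the gas phase. Changing the standard state brings a 39.5 kcal/mol barrier above the separated molecules, in free energy (harmonic, 1 M) at ωB97M-V/def2-TZVP//B3LYP-D3(BJ)/def2-SVP in the gas phase and a 40.3 kcal/mol barrier above the separated molecules, in free energy (low modes after Grimme, 1 M) at ωB97M-V/def2-TZVP//B3LYP-D3(BJ)/def2-SVP in the gas phase.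

Where does the count begin? Up to here it began at the separated molecules, and the two partners also form a complex. From that second zero, the calculation has a 31.1 kcal/mol barrier above the complex of the two partners, in electronic energy at ωB97M-V/def2-TZVP//B3LYP-D3(BJ)/def2-SVP in the gas phase. The same start serves for a 34.7 kcal/mol barrier above the complex of the two partners, in free energy (low modes after Grimme, 1 atm) at ωB97M-V/def2-TZVP//B3LYP-D3(BJ)/def2-SVP in the gas phase.

How far apart do the two zeros lie at the level of the geometries? Counted from the complex of the two partners the barrier in electronic energy at B3LYP-D3(BJ)/def2-SVP in the gas phase is 6.9 kcal/mol higher than counted from the separated molecules. Keep basis-set superposition in mind: with a double-zeta basis, partners that sit close use each other's basis functions, so the complex and the saddle point both come out a few kcal/mol too low relative to the separated molecules.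

Where does the step lead? The path ends with a reaction energy that comes to -25.6 kcal/mol between the minima at the two ends of the path, in electronic energy at ωB97M-V/def2-TZVP//B3LYP-D3(BJ)/def2-SVP in the gas phase. Beside it stands a reaction energy that comes to -22.4 kcal/mol between the minima at the two ends of the path, in electronic energy at B3LYP-D3(BJ)/def2-SVP in the gas phase. The calculation adds a reaction energy that comes to -30.7 kcal/mol between the separate, relaxed molecules of the two sides, in electronic energy at ωB97M-V/def2-TZVP//B3LYP-D3(BJ)/def2-SVP in the gas phase. The blind forecast of -18.0 kcal/mol for the reaction energy in electronic energy between the separate, relaxed molecules of the two sides at ωB97M-V/def2-TZVP//B3LYP-D3(BJ)/def2-SVP in the gas phase was 12.7 kcal/mol too high.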